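Note to self: read the drawing for what stands on and next to the reacting atoms: `CO[c:4]1[cH:3][cH:1]c(=O)o[cH:7]1.CS[C:5]#[C:6]C>>CO[C:4]1=[CH:3][C@H:1]2C(=O)O[C@@H:7]1[C:6](C)=[C:5]2SC`. As drawn, from left to right, this step is a Diels-Alder reaction of a 2-pyrone with an alkyne.

Pyrone, `CO[c:4]1[cH:3][cH:1]c(=O)o[cH:7]1`: a six-membered ring with one ring oxygen and a carbonyl carbon bonded to that oxygen. Going round from the carbonyl carbon, the ring atoms are C1, C3, C4, C7 and then the ring oxygen. C1 bears a hydrogen and is bonded directly to the carbonyl carbon. C3 bears a hydrogen and stands between C1 and C4. C4 bears the methoxy group and has no hydrogen. C7 bears a hydrogen and is bonded to the ring oxygen, with C4 as its other ring neighbour. The ring atoms that take new bonds, C1 and C7, are therefore the two that flank the carbonyl carbon and ring oxygen pair, and the methoxy group stands right next to C7.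

Alkyne, `C[C:6]#[C:5]SC`: C5 bears a methylthio group, C6 bears a methyl group, and neither carbon has a hydrogen.

Two bonds form: C1-C5 and C7-C6. The methylthio carbon ends up on the carbon next to the carbonyl, and the methyl carbon on the carbon next to the ring oxygen. Inside the old ring, C1-C3 drops to a single bond, C4-C7 drops to a single bond, and C3-C4 rises to a double bond. C5-C6, a triple bond in the alkyne, is a double bond in the product.

New in the product, `CO[C:4]1=[CH:3][C@H:1]2C(=O)O[C@@H:7]1[C:6](C)=[C:5]2SC`: a bicyclic skeleton with C1 and C7 as bridgeheads, each keeping its hydrogen. Three two-atom bridges join them: the carbonyl carbon and ring oxygen, C3-C4 with the methoxy group on C4, and C5-C6 with its methylthio and methyl groups.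

In this class two molecules meet at the saddle point; level, geometries and harmonic frequencies: B3LYP-D3(BJ)/def2-SVP, gas phase; both barriers count from the separated molecules. Added here is the change in zero-point energy, the energy that a molecule's vibrations keep even at absolute zero. In electronic energy 17.3 kcal/mol, with zero-point energy 18.2 kcal/mol: this reaction's correction comes to +0.9 kcal/mol. Four in five of 157 counted reactions of the class show a correction from +0.5 kcal/mol to +1.0 kcal/mol, median +0.7 kcal/mol. A margin of 0.3 kcal/mol around the electronic barrier plus 0.7 kcal/mol took in at least four in five of these reactions: keep it for a further reaction. This reaction's own sum, 18.0 kcal/mol, misses the computed 18.2 kcal/mol by 0.2 kcal/mol: inside the margin.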